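Student: What can I read off this step from its structures, and what does the calculation add?

Tutor: Start with the groups at the reacting atoms, in the reaction as drawn: `C=CC[N+:6](=[CH2:1])[O-:4].C[C:5](C=O)=[CH2:3]>>C=CC[N:6]1[CH2:1][CH2:3][C@:5](C)(C=O)[O:4]1`. The step drawn here, read from left to right, is a 1,3-dipolar cycloaddition of a nitrone to an alkene. The nitrone, `C=CC[N+:6](=[CH2:1])[O-:4]`, carries an allyl group on N6, the atom with the positive formal charge; N6 is double-bonded to the methylene carbon C1 and single-bonded to O4, the atom with the negative formal charge. The alkene, `[CH2:3]=[C:5](C)C=O`, has an unsubstituted methylene end at C3, and its other end, C5, bears a methyl group and a formyl group. The product, `C=CC[N:6]1[CH2:1][CH2:3][C@:5](C)(C=O)[O:4]1`, is an isoxazolidine: a saturated ring of five atoms, running N6, C1, C3, C5, O4 and back to N6. Two bonds form: C1-C3 joins the two methylene carbons, and O4-C5 joins the nitrone oxygen to the substituted alkene carbon. C1-N6 drops to a single bond, and C3-C5 drops to a single bond. No pair of atoms loses its bond altogether. The product side shows no formal charges. C5 carries the methyl group, the formyl group, O4 and C3, and is drawn with one defined configuration.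

Electronic energies in the gas phase are used throughout; the two levels differ in how the energy is computed, not in the structures: the geometries are those of B3LYP-D3(BJ)/def2-SVP; a reaction energy is the difference between the separate, relaxed molecules of the two sides. From M06-2X/def2-TZVP to ωB97M-V/def2-TZVP this step's reaction energy goes from -32.2 kcal/mol to -33.7 kcal/mol; that is a shift of -1.5 kcal/mol. For this class (482 counted steps), the shift has a median of -1.6 kcal/mol, eight of ten from -2.5 kcal/mol to -0.8 kcal/mol; this step, one of those counted, lies inside that span. On a further step of the class, its reaction energy at M06-2X/def2-TZVP less 1.6 kcal/mol stands for the one at ωB97M-V/def2-TZVP; 0.9 kcal/mol is the margin (how far that span reaches from its median); what the margin covers is the shift's spread among the counted steps, not the error of either level. On this step: -32.2 kcal/mol less 1.6 kcal/mol gives -33.8 kcal/mol; at ωB97M-V/def2-TZVP the calculation gives -33.7 kcal/mol; the two values lie 0.1 kcal/mol apart, inside the margin.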